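In `COC(=O)c1c[cH:6][cH:3][cH:7][c:11]1[O:1][CH2:4][CH:5]=[CH2:9]`, the ring carbon C11 bears the ether oxygen O1, and O1 bears an allyl chain: C4 is the methylene on the oxygen, C5 is the inner alkene carbon and C9 is the terminal methylene. One ring neighbour of C11 carries the methyl ester group. The other neighbour, C7, carries a hydrogen, and from C7 the benzene ring runs on through C3 and C6, each with its own hydrogen. The atoms C9, C5, C4, O1, C11 and C7 make up a chain of six, with the double bond of the allyl group at one end and a bond of the benzene ring at the other.

What does the product hold? It is `COC(=O)C1=C[CH:6]=[CH:3][C@H:7]([CH2:9][CH:5]=[CH2:4])[C:11]1=[O:1]`, a six-membered carbon ring in which C11 is a ketone carbon and C7 is a saturated carbon with a hydrogen and the allyl chain. The chain is attached through C9, the carbon that was the terminal methylene of the reactant, and C4 is now the terminal methylene. The ester group stays on the ring carbon next to C11.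

Which bonds must form and break? The C7-C9 bond forms and the O1-C4 bond breaks, in the same step. C7 keeps its hydrogen, so the benzene ring is gone from the product, and a ring with a ketone and two carbon-carbon double bonds stands in its place.

What shape do the reacting atoms take at the saddle point? Six of the eight labelled atoms, O1, C4, C5, C9, C7 and C11, form a ring there, and its shape is a boat. C3 and C6 stand outside that ring.

How high is the pass between these two structures?

Each number in a solvent rests on single points at the gas-phase geometries, in electronic energy at B3LYP-D3(BJ)/def2-SVP, and is set against the gas phase; the barrier is counted from the minimum at the reactant end of the path; up to 0.5 kcal/mol counts as about the same.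

The calculation finds a barrier of 36.0 kcal/mol in the gas phase for this step.

For acetonitrile, the conductor-like model lowers the barrier by 2.2 kcal/mol; SMD lowers it by 1.5 kcal/mol.

For toluene, the conductor-like model lowers the barrier by 1.1 kcal/mol; SMD lowers it by 0.6 kcal/mol.

Acetonitrile leaves the barrier 1.1 kcal/mol below where toluene leaves it, both in the conductor-like model.

The charges are IAO charges.

The labelled atoms as drawn are the oxygen O1, the ring carbons C11, C7, C3 and C6, and the allyl carbons C4, C5 and C9: C7-C9 forms, O1-C4 breaks, C11-O1, C4-C5 and C3-C6 rise to double bonds, and C7-C11, C5-C9 and C7-C3 drop to single bonds.

The labelled atoms bear 0.24 e more charge, whatever its sign, at the transition state than at the reactant end of the path.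

Take 100 steps computed alike whose labelled atoms bear over 0.10 e more charge, signs aside, at the transition state: acetonitrile in the conductor-like model lowers the barrier in 64 of them, leaves it about the same in 20 and raises it in 16; this step is among the 64 with the lower barrier; in SMD acetonitrile lowers this step's barrier.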